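`C[N:3]=[N+:8]=[N-:5].c1coc([C:7]#[CH:4])n1>>C[n:3]1[n:8][n:5][c:7](-c2ncco2)[cH:4]1`

`C[N:3]=[N+:8]=[N-:5].COc1cccc([C:7]#[CH:4])c1>>COc1cccc(-[c:7]2[n:5][n:8][n:3](C)[cH:4]2)c1`

Read from left to right, both reactions drawn here are of one class: each is a 1,3-dipolar cycloaddition of an azide to an alkyne.

Both the oxazol-2-yl member and the 3-methoxyphenyl member start from the same azide, methyl azide, a chain of three nitrogen atoms: N3 carries the methyl group, N8 stands in the centre and N5 is the terminal atom. The partner in each member is a terminal alkyne, with hydrogen on C4 and the varied group on C7. In both members two bonds form, N3-C4 and N5-C7, and the drawing shows no bond that breaks: every atom of the two reactants stays in the product. The one group that is changed stands directly on C7, a reacting atom that gains the bond to N5. In the oxazol-2-yl member this group is an oxazole ring of five atoms, attached through the carbon that lies between its oxygen and its nitrogen. In the 3-methoxyphenyl member it is a benzene ring that carries a methoxy group in the meta position to the alkyne. Each product is a triazole, a ring of five atoms, with the methyl group on N3, hydrogen on C4 and the varied group on C7.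

Either member's barrier starts from the separated molecules; the numbers compared are electronic energies at B3LYP-D3(BJ)/def2-SVP; which barrier is the lower is said only for gaps over 1.0 kcal/mol; one set of geometries, from the gas phase, serves both media.

The oxazol-2-yl member comes to a barrier of 13.6 kcal/mol in the gas phase, the 3-methoxyphenyl member to one of 14.9 kcal/mol, a gap of 1.3 kcal/mol with the oxazol-2-yl member as the lower.

In a conductor-like polarizable continuum model of acetonitrile the barrier is 14.2 kcal/mol for the oxazol-2-yl member and 16.5 kcal/mol for the 3-methoxyphenyl member; between the two lies a gap of 2.3 kcal/mol, the oxazol-2-yl member being the lower.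

With the change of medium the oxazol-2-yl member's barrier moves by +0.6 kcal/mol and the 3-methoxyphenyl member's by +1.6 kcal/mol: the gap (the 3-methoxyphenyl member's barrier less the oxazol-2-yl member's) goes from +1.3 kcal/mol to +2.3 kcal/mol and so moves by 1.0 kcal/mol.

Taking the counted pairs of the class together, 510 pairs of 385 reactions, a barrier's move has a median size of 1.9 kcal/mol, a gap's move one of 0.3 kcal/mol, and eight of ten gaps move by no more than 0.9 kcal/mol; 267 of the pairs have a gap that is called in the gas phase: in the conductor-like model of acetonitrile the order is kept in 222 of these, turned round in none and too close to call in 45; this pair is among those counted.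

Where a further pair of the class comes in, the gap in the gas phase stands for the gap in the conductor-like model of acetonitrile, give or take 0.9 kcal/mol in eight cases of ten; against a gap's 0.3 kcal/mol, a barrier's own median move is 1.9 kcal/mol: twice as much or more; none of these numbers says how accurate the continuum model is.

With 1.0 kcal/mol, the move of this pair's gap lies beyond the allowance of 0.9 kcal/mol; the oxazol-2-yl member has the lower barrier in the gas phase and in the conductor-like model of acetonitrile alike: the order holds.

How often such an estimate holds was counted on some computed cases of the class; for further cases it may hold less often.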